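The bonds to make and to break can be read straight off the labelled drawing: `COC(=O)[CH:6]=[N+:3]=[N-:8].C/[N:4]=[CH:5]/CC(F)(F)F>>COC(=O)[C@H:6]1[N:3]=[N:8][N:4](C)[C@@H:5]1CC(F)(F)F`. As drawn, from left to right, this step is a 1,3-dipolar cycloaddition of a diazo compound to an imine. Two bonds form, C6-C5 and N8-N4. Nothing comes apart outright on the drawing: C6-N3 drops to a single bond, and C5-N4 drops to a single bond. On the left stands the diazo compound `COC(=O)[CH:6]=[N+:3]=[N-:8]`, methyl diazoacetate. Its C6 carries one hydrogen and the methyl ester group, and it is double-bonded to N3. N3 bears a formal positive charge, and N8, at the end of the chain, bears a formal negative charge. Beside it stands the imine `C/[N:4]=[CH:5]/CC(F)(F)F`. Its N4 carries a methyl group. Its C5 carries one hydrogen and a methylene group, and that methylene group carries the trifluoromethyl group. On the right stands a single molecule, `COC(=O)[C@H:6]1[N:3]=[N:8][N:4](C)[C@@H:5]1CC(F)(F)F`, with a five-membered ring of two carbons and three nitrogens, running C6, N3, N8, N4, C5 and back to C6. N3 and N8 carry no formal charge in this product. N3 is bonded to C6 and N8, while N4 has three single bonds, to N8, to C5 and to its methyl group. C6 and C5 each end up with four different groups, and the drawing fixes the configuration at both of these ring carbons.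

The two levels differ in how the energy is computed, not in the structures: the geometries are those of B3LYP-D3(BJ)/def2-SVP; all energies are electronic energies in the gas phase; by reaction energy is meant the difference between the separate, relaxed molecules of the two sides. This step's reaction energy reads -19.0 kcal/mol at M06-2X/def2-TZVP and -23.2 kcal/mol at ωB97M-V/def2-TZVP; that is a shift of -4.2 kcal/mol. Within the class, over 68 counted steps, the median shift is -3.7 kcal/mol, with eight of ten between -4.2 kcal/mol and -2.9 kcal/mol; among those counted, this step lies at the lower end of that span. Given a further step of the class, the class's rule gives that step's reaction energy at ωB97M-V/def2-TZVP as the one at M06-2X/def2-TZVP less 3.7 kcal/mol, usually to within 0.8 kcal/mol, as far as that span reaches from the median; that margin is on the change of level alone. This step by the rule: -19.0 kcal/mol less 3.7 kcal/mol comes to -22.7 kcal/mol, where ωB97M-V/def2-TZVP gives -23.2 kcal/mol, a gap of 0.5 kcal/mol, inside the margin.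

How often such an estimate holds was counted on some computed cases of the class; for further cases it may hold less often.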